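The bonds that have to be made and broken can be read from the reaction as drawn: `C[c:9]1[n:5][n:1][n:4](-c2cccc(-c3ccc(F)cc3)c2)[n:2]1>>C[C:9]#[N+:2][N-:4]c1cccc(-c2ccc(F)cc2)c1.[N:5]#[N:1]`. The step drawn here, read from left to right, is a loss of dinitrogen from a 2,5-disubstituted tetrazole to a nitrile imine.

Which bonds change? C9-N5 and N4-N1 break, and both belong to the five-membered ring. No bond forms between atoms that are unconnected in the reactant. C9-N2 and N1-N5 are already present in the ring, and each of them is drawn as a triple bond in the products.

How are these bonds arranged in the ring? Its five atoms run C9, N5, N1, N4, N2 and back to C9. C9 is the one carbon of the ring, and the other four atoms are nitrogens. N4 stands between N1 and N2. The two breaking bonds lie at the two ends of the N1-N5 unit, C9-N5 at one end and N4-N1 at the other, so N1 and N5 leave as one molecule.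

What sits at the reacting atoms? C9 carries a methyl group. N4 carries an aryl group: a phenyl ring with a para-fluorophenyl group in the position meta to N4. N1, N2 and N5 carry no substituent. The reactant as drawn has no formal charges.

What is new in the products? One molecule has become two, and the ring is gone. N1 and N5 are the dinitrogen, neutral and joined by a triple bond. The other product is an open chain: C9 keeps its methyl group and is triply bonded to N2, which has a positive formal charge, and N4 keeps its aryl group, stays attached to N2 and has a negative formal charge.

In this class one molecule passes through the saddle point; level, geometries and harmonic frequencies: B3LYP-D3(BJ)/def2-SVP, gas phase; both barriers count from the reactant at its lowest located minimum. Zero-point energy is what a molecule's vibrations keep at absolute zero; a barrier takes in its change from starting point to saddle point. The barrier goes from 39.1 kcal/mol in electronic energy to 35.5 kcal/mol with zero-point energy: by -3.6 kcal/mol. In the 197 reactions counted for this class the median correction is -3.7 kcal/mol, four in five from -3.9 kcal/mol to -3.6 kcal/mol. What to try on a further reaction of the class: take off 3.7 kcal/mol, allow a margin of 0.2 kcal/mol; at least four cases in five stayed inside that. For this reaction the median correction gives 35.4 kcal/mol, the computed barrier 35.5 kcal/mol: a gap of 0.1 kcal/mol, inside the margin.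

How often such an estimate holds was counted on some computed cases of the class; for further cases it may hold less often.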